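The forecaster thought first of an alkyl group shifting between two neighbours that stay bonded to each other. The drawn reaction is `C=C[N@@H+:4]([O-:7])[CH2:9]C>>C=C[NH:4][O:7][CH2:9]C`. In the reactant `C=C[N@@H+:4]([O-:7])[CH2:9]C`, N4 carries a formal positive charge and holds a vinyl group, a hydrogen, the ethyl carbon C9 and the oxygen O7, which carries a formal negative charge. In the product `C=C[NH:4][O:7][CH2:9]C` both formal charges are gone. C9-N4 breaks and C9-O7 forms. The three reacting atoms make a ring of three at the transition state.

The forecaster reasoned that the neutral product should be the more stable side. It argued that C9 is primary and would find no cation-like support during the shift. The forecaster pictured the event as a displacement at carbon from the front side, and it held that such a displacement should be costly. A high barrier was therefore expected whatever the driving force. On geometry, the forecaster argued that a three-centre arrangement would force both partial bonds to be long and alike in length. It expected the carbon-nitrogen bond to be stretched, and it expected the carbon-oxygen bond to be slightly longer than that. The forecaster judged that the transition state would be central.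

Geometry comes before energy. The calculation gives, for the saddle point, C9-O7 at 1.97 Å and C9-N4 at 1.88 Å at the transition state. For what follows on bonding, charges are IAO charges and bond orders are Wiberg bond orders in the IAO basis, at B3LYP-D3(BJ)/def2-SVP on the data set's geometries. The calculation gives C9-O7 with a bond order of 0.38 at the transition state and C9-N4 with a bond order of 0.42. On how far each bond has changed: C9-O7 has made 35% of its change in bond order, and C9-N4 has made 55% of its change in bond order. For the pair, the two forming and breaking bonds have made 45% of their change in bond order on average. The calculation also gives a synchronicity of 0.78 at the transition state. The charges on the three ring atoms come out as -0.08 e on N4 at the transition state, 0.00 e on C9 and -0.58 e on O7.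

The question of height needs a convention: barriers are counted from the reactant as the data set optimised it on its own; unless something else is named they are given in electronic energy, in the gas phase, at B3LYP-D3/TZVP. The energies are the RGD1 data set's own, at B3LYP-D3/TZVP; the set assigned the saddle point to this reaction with a trained classifier and reports no path followed from it at a DFT level; bond orders and charges are ours, at B3LYP-D3(BJ)/def2-SVP on the data set's geometries. What is shown, then, is a set of three stationary structures and their energies. For the forward direction the calculation gives a barrier of 56.5 kcal/mol in electronic energy at B3LYP-D3/TZVP in the gas phase (above the reactant as the data set optimised it on its own). The balance between the two sides comes out as a reaction energy of -17.8 kcal/mol in electronic energy at B3LYP-D3/TZVP in the gas phase (between the molecules of the two sides, each as the data set optimised it on its own). For the back reaction the calculation gives a reverse barrier of 74.3 kcal/mol in electronic energy at B3LYP-D3/TZVP in the gas phase (above the product as the data set optimised it on its own).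

The verdicts can now be taken item by item. On the new bond, the blind forecast of 2.05 Å for C9-O7 at the transition state came out 0.08 Å too long, which counts as a hit. On the bond that is given up, the forecast of 1.98 Å for C9-N4 came out 0.10 Å too long, which counts as a hit. On the character of the saddle point, the blind forecast that the transition state would be central holds: the transition state is central. On the height, the blind forecast of 38.0 kcal/mol for the barrier in electronic energy at B3LYP-D3/TZVP in the gas phase (above the reactant as the data set optimised it on its own) came out 18.5 kcal/mol too low.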